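`COC(=O)[C@@:9]12[C@H](c3cccs3)C[C@@H:3]([CH:1]=[CH:7]1)[O:4][C:5]2=O`

Let us start with what the drawing gives us. C9 is a quaternary carbon: it carries the methyl ester group, the lactone carbonyl carbon C5, the alkene carbon C7 and a ring carbon that bears the thiophene ring. At the other bridgehead stands C3, which carries the lactone oxygen O4, the alkene carbon C1 and a methylene group. Three two-atom bridges join C9 and C3: C7 and C1, then C5 and O4, then the carbon with the thiophene ring and the methylene group. C5 carries a carbonyl oxygen besides O4, and C1 and C7 share the one carbon-carbon double bond of the bicycle.

We write the step out in full: `COC(=O)[C@@:9]12[C@H](c3cccs3)C[C@@H:3]([CH:1]=[CH:7]1)[O:4][C:5]2=O>>COC(=O)[C:9]1=[CH:7][CH:1]=[CH:3]C[C@H]1c1cccs1.O=[C:5]=[O:4]`.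

As drawn, from left to right, this step is a retro-Diels-Alder loss of carbon dioxide from the bicyclic adduct of a 2-pyrone and an alkene.

We fix our terms for the bonds: bond orders are Wiberg bond orders in the IAO basis and charges are IAO charges. On the drawing, two bonds break, C9-C5 and C3-O4. C5 and O4 leave as carbon dioxide, and O4-C5 rises to a double bond. C9-C7 rises to a double bond, C1-C3 rises to a double bond, and C7-C1 drops to a single bond. The remaining six-membered ring carries the ester group on C9 and the thiophene ring on the neighbouring carbon. The ester group and the thiophene ring keep all their drawn bonds.

Several things are open for us, and we take them in turn as we walk the path from the reactant end toward the product end. What follows is electronic energy at B3LYP-D3(BJ)/def2-SVP in the gas phase wherever nothing else is named, with each barrier counted from the minimum at the reactant end of the path.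

The two bonds to watch are C9-C5 and C3-O4. 3% into the stretch of the path in which the bonds change, the electronic energy at B3LYP-D3(BJ)/def2-SVP in the gas phase stands at 7.2 kcal/mol above the minimum at the reactant end of the path; C9-C5 is 1.55 Å long (bond order 0.89), C3-O4 is 1.61 Å long (0.81).

How high is the saddle point between the two ends of the path? The climb comes out as a 30.1 kcal/mol barrier in electronic energy above the minimum at the reactant end of the path at B3LYP-D3(BJ)/def2-SVP in the gas phase. Right beside it stands a 36.8 kcal/mol barrier in electronic energy above the minimum at the reactant end of the path at ωB97M-V/def2-TZVP//B3LYP-D3(BJ)/def2-SVP in the gas phase.

Where on the way does that transition state lie? In the calculation, the transition state comes at 52% of the stretch of the path in which the bonds change. And how far have the bond changes come there? Judged by how far the bond changes have come at the transition state, 54% on average (under 40% early, over 60% late), the transition state is central; the per cent of the stretch says where it lies on the way, which is another measure.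

Do C3-O4 and C9-C5 change together or one after the other? Along the path C3-O4 changes before C9-C5. Where does each bond reach the middle of its change? C3-O4 reaches half of its change at 39% of the stretch of the path in which the bonds change, while C9-C5 reaches half of its change at 59% of that stretch. Which of the two stands further along at the transition state? C3-O4 is further along than C9-C5 at the transition state. Along the path the bonds change in one stage.

We read C9-C5 and C3-O4 once more. 96% into the stretch of the path in which the bonds change, the electronic energy at B3LYP-D3(BJ)/def2-SVP in the gas phase stands at 10.0 kcal/mol above the minimum at the reactant end of the path; C9-C5 is 2.36 Å long (bond order 0.09), C3-O4 is 2.46 Å long (0.02). At 96% of that stretch the path is not yet at its end: the energy there lies 24.1 kcal/mol above the minimum at the product end of the path. For the step as drawn, the calculation gives a -14.1 kcal/mol reaction energy in electronic energy between the minima at the two ends of the path at B3LYP-D3(BJ)/def2-SVP in the gas phase.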